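`Cc1ccc([N+:8](=[CH2:9])[CH-:1]/[CH:5]=[CH:10]\[CH3:7])cc1`

Let's begin with the two bonds this step is about, class: H7-C9 has to form and H7-C7 has to break, in the step `Cc1ccc([N+:8](=[CH2:9])[CH-:1]/[CH:5]=[CH:10]\[CH3:7])cc1>>Cc1ccc([N:8]([CH3:9])/[CH:1]=[CH:5]\[CH:10]=[CH2:7])cc1`. As drawn, from left to right, this step is a [1,6] shift of hydrogen from a methyl group, cis to the dipole on the far carbon of the vinyl group, to the methylene end of a vinyl azomethine ylide, giving an N-methyl-1-aminodiene.

Now read the left-hand structure with me. N8 carries the positive charge and bears the benzene ring with its methyl group. C9 is the methylene carbon, double-bonded to N8, and C1 carries the negative charge. From C1 the chain runs through C5 and C10 to C7, the methyl carbon that holds H7. C5 and C10 share a double bond. So the hydrogen you are following has to pass from one end of a chain of six atoms, C7, C10, C5, C1, N8, C9, to the other.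

Turn to the right-hand structure. Count the hydrogens: C7 holds three on the left and two on the right, and C9 holds two on the left and three on the right. This structure carries no formal charge. As drawn, N8-C9 drops to a single bond and C10-C5 drops to a single bond, while C5-C1 rises to a double bond and C7-C10 rises to a double bond. The methyl group on the benzene ring is the same on both sides.

Two conventions for what comes next. What follows is electronic energy at B3LYP-D3(BJ)/def2-SVP in the gas phase, with each barrier counted from the minimum at the reactant end of the path, wherever nothing else is named. And by bond order is meant the Wiberg bond order in the IAO basis.

Now follow the path from its reactant end. Look at H7 and its distances to C9 and C7. Once 2% of the stretch of the path in which the bonds change lies behind, the electronic energy at B3LYP-D3(BJ)/def2-SVP in the gas phase has come to 0.8 kcal/mol above the minimum at the reactant end of the path; H7-C9 measures 1.92 Å (bond order 0.11), H7-C7 measures 1.13 Å (0.84).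

Where does the transition state lie? The transition state is reached at 32% of the stretch of the path in which the bonds change.

How high is it? The calculation gives a barrier of 2.6 kcal/mol at B3LYP-D3(BJ)/def2-SVP in the gas phase, in electronic energy, above the minimum at the reactant end of the path. The same climb comes out as a barrier of 5.1 kcal/mol at ωB97M-V/def2-TZVP//B3LYP-D3(BJ)/def2-SVP in the gas phase, in electronic energy, above the minimum at the reactant end of the path.

How far has the change in bonding gone at the transition state? The two forming and breaking bonds have made 30% of their change in bond order at the transition state, on average: by that measure (under 40% early, over 60% late) it is early; where it lies on the way, in per cent of the stretch, is another measure.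

Now go on along the path and look again at H7, with C9 and C7 on either side of it. Once 75% of the stretch of the path in which the bonds change lies behind, the electronic energy at B3LYP-D3(BJ)/def2-SVP in the gas phase has come to 16.6 kcal/mol below the minimum at the reactant end of the path; H7-C9 measures 1.11 Å (bond order 0.86), H7-C7 measures 1.82 Å (0.08).

Note that at 75% of that stretch the path is not yet at its end: the energy there lies 8.4 kcal/mol above the minimum at the product end of the path. The step has a reaction energy of -25.0 kcal/mol at B3LYP-D3(BJ)/def2-SVP in the gas phase, in electronic energy, between the minima at the two ends of the path.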